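Question: in `C[C:8]#[N+:9][CH-:1]/[C:3](C(F)(F)F)=[N:2]/C>>C[c:8]1[n:9][cH:1][c:3](C(F)(F)F)[n:2]1C`, what changes between the two sides, atom by atom?

Answer: on the left, C8 carries a methyl group, C1 one hydrogen, C3 a trifluoromethyl group and N2 a methyl group. As drawn, from left to right, this step is a ring closure of a C-imidoyl nitrile ylide to an imidazole. The molecule on the left is an open chain running through C8, N9, C1, C3 and N2, with a formal plus charge on N9 and a formal minus charge on C1. The molecule on the right is a neutral five-membered ring built from those same five atoms, with both formal charges gone. C8-N2 forms: it is the one new bond, and it joins the two ends of the chain. No bond breaks. The new bond gives each end a third bonded neighbour: C8 has two on the left and three on the right, and N2 likewise. In a Kekulé drawing of the ring, C1-C3 rises to a double bond and C3-N2 drops to a single bond. C8-N9, a triple bond on the left, stands as a double bond in that drawing. C8 lies between the two ring nitrogens: N2 is the one that carries a substituent, and N9 is the one that carries none.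

Everything here is at B3LYP-D3(BJ)/def2-SVP in the gas phase, the geometries and harmonic frequencies too; a reaction energy here is the product side's energy less the reactant side's, taken between the reactant and the product, each at its lowest located minimum; the class is one in which one molecule becomes another; free energies are for ideal gases at 298.15 K, each species at 1 atm. This step's reaction energy is -64.2 kcal/mol in electronic energy and -60.1 kcal/mol in free energy: a correction of +4.1 kcal/mol. By itself the entropy term is +2.0 kcal/mol: no molecule is gained or lost, so little free motion is traded for vibration or back; beside the entropy term stands +2.1 kcal/mol of zero-point energy and thermal enthalpy. For the 14,077 computed steps of whatever class in which one molecule becomes another, the largest with 26 non-hydrogen atoms, the corrections centre on a median of 0.0 kcal/mol, with four in five between -1.7 kcal/mol and +2.8 kcal/mol; so a step of no known class is estimated by its electronic reaction energy unchanged, with 2.8 kcal/mol as the margin. Counting this class alone, 43 steps give a median correction of +4.9 kcal/mol, four in five between +4.0 kcal/mol and +5.7 kcal/mol; this step's own correction lies inside that range. The finer rule puts the reaction energy in free energy of a further step of the class at its electronic reaction energy plus 4.9 kcal/mol, margin 0.9 kcal/mol (how far that range reaches from its median); what the margin covers is the correction's spread, not the error of a reaction energy. On this step the coarser rule adds nothing: -64.2 kcal/mol against -60.1 kcal/mol computed, 4.1 kcal/mol apart, outside the coarser rule's margin of 2.8 kcal/mol. The class's rule yields -64.2 kcal/mol plus 4.9 kcal/mol, that is -59.3 kcal/mol, and leaves 0.8 kcal/mol to the computed -60.1 kcal/mol: inside the class's margin of 0.9 kcal/mol; here the class's rule comes nearer. For steps of this kind the more reliable ωB97M-V/def2-TZVP puts the electronic reaction energy about 7 kcal/mol lower than B3LYP-D3(BJ)/def2-SVP does, which would make it about -71 kcal/mol for this step.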